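Which groups sit on or next to the reacting atoms? The step is drawn as `COc1ccccc1[C:3]1=[CH:6][CH2:5][C:7](=[O:9])[CH2:8]1>>COc1ccccc1[C:3]([CH:6]=[CH2:5])=[CH2:8].[C-:7]#[O+:9]`. C7 is a carbonyl carbon, doubly bonded to O9, and its two ring neighbours, C5 and C8, are methylene groups. C6 is bonded to C5 and carries one hydrogen. C3 is bonded to C8 and carries a benzene ring with a methoxy group ortho to C3. C3 and C6 share a double bond.

As drawn, from left to right, this step is a cheletropic loss of carbon monoxide from a cyclic ketone to a diene.

What stands on each side? On the left stands one molecule, `COc1ccccc1C1=CCC(=O)C1`, built on a five-membered carbon ring. On the right stand two: the diene `C=CC(=C)c1ccccc1OC`, an open chain with the aryl group on an inner carbon, and carbon monoxide, `[C-]#[O+]`.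

Which bonds are gone? Two bonds break, C5-C7 and C8-C7, both at C7. The ring is open on the product side.

Which bonds are new? Between atoms that were apart on the reactant side, no bond forms. C5-C6 rises to a double bond, and so does C3-C8, while C6-C3 drops to a single bond. The chain runs C5, C6, C3, C8. C7-O9 is drawn as a triple bond in the product, with a formal negative charge on C7 and a formal positive charge on O9.

A reaction energy is the difference between the separate, relaxed molecules of the two sides; the comparison is of electronic energies in the gas phase; the geometries come from B3LYP-D3(BJ)/def2-SVP and stay the same at both levels. At B3LYP/def2-SVP this step's reaction energy is 29.9 kcal/mol; at B3LYP-D3(BJ)/def2-SVP it is 32.6 kcal/mol: the reaction energy shifts by +2.7 kcal/mol. Over 454 counted steps of this class, the same change of level shifts the reaction energy by +3.7 kcal/mol in the median, by +2.7 kcal/mol to +4.2 kcal/mol in eight of ten; this step is among those counted and lies at the lower end of that span. As to a further step of the class, the estimate of the reaction energy at B3LYP-D3(BJ)/def2-SVP is the value at B3LYP/def2-SVP plus 3.7 kcal/mol, allowing 1.0 kcal/mol, that span's farthest reach from its median; what the margin covers is the shift's spread among the counted steps, not the error of either level. Applied to this step, the rule turns 29.9 kcal/mol into 33.6 kcal/mol (plus 3.7 kcal/mol); at B3LYP-D3(BJ)/def2-SVP the calculation gives 32.6 kcal/mol; the difference, 1.0 kcal/mol, is inside the margin. On the same geometries the more reliable ωB97M-V/def2-TZVP gives this step a reaction energy of +26.2 kcal/mol.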